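`CO[C:8]1=[C:6](C=O)[C@H:9]2CC[C@@H:2]1[C:7]2=[O:4]>>CO[C:8]1=[CH:2]CC[CH:9]=[C:6]1C=O.[C-:7]#[O+:4]`

`CO[C:8]1=[C:6](c2ccncc2)[C@H:9]2CC[C@@H:2]1[C:7]2=[O:4]>>CO[C:8]1=[CH:2]CC[CH:9]=[C:6]1c1ccncc1.[C-:7]#[O+:4]`

Each of the two reactions drawn here, read from left to right, is a cheletropic loss of carbon monoxide from a cyclic ketone to a diene.

Common to the formyl member and the 4-pyridyl member is the bicyclic frame: a six-membered carbocycle spanned across opposite positions by a one-carbon ketone bridge. In both molecules the ketone carbon C7 carries O4 and is bonded to the two bridgehead carbons, C2 and C9. On one side of the ring, C8 and C6 share the double bond and C8 carries a methoxy group; on the other side, two methylene groups link C2 to C9. The same bonds change in both reactions. Two bonds break, C9-C7 and C2-C7, and none forms as drawn. C9-C6 rises to a double bond, C8-C2 rises to a double bond, C7-O4 rises to a triple bond, and C6-C8 drops to a single bond. C7 and O4 stay joined and end as carbon monoxide. The other product is a cyclohexadiene that keeps its methoxy group on C8. The one group changed sits on C6. In the formyl member it is a formyl group, joined to C6 through its carbonyl carbon; in the 4-pyridyl member it is a pyridine ring, joined to C6 through the ring carbon opposite the ring nitrogen. No bond to C6 breaks or forms as drawn; C6 stands next to C9, an end of the C9-C7 bond that breaks. The group stays on C6 in the diene.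

The zero of both barriers is the reactant at its lowest located minimum; electronic energy and the level B3LYP-D3(BJ)/def2-SVP apply to every barrier here; which barrier is the lower is said only for gaps over 1.0 kcal/mol; the geometries come from the gas phase for both media.

In the gas phase the calculation gives 35.2 kcal/mol for the formyl member and 37.1 kcal/mol for the 4-pyridyl member; the formyl member's is the lower by 1.9 kcal/mol.

In a conductor-like polarizable continuum model of toluene one finds a barrier of 35.4 kcal/mol for the formyl member and of 38.5 kcal/mol for the 4-pyridyl member, a gap of 3.1 kcal/mol with the formyl member as the lower.

With the change of medium the formyl member's barrier moves by +0.2 kcal/mol and the 4-pyridyl member's by +1.4 kcal/mol; the gap between the two, counted as the 4-pyridyl member's barrier less the formyl member's, changes from +1.9 kcal/mol to +3.1 kcal/mol, by 1.2 kcal/mol.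

For the 320 pairs counted in this class, which 264 reactions make up, by size, the median move is 1.1 kcal/mol for a barrier and 0.1 kcal/mol for a gap, and eight gaps of ten move by 0.3 kcal/mol or less; among the 131 pairs with a called gap in the gas phase the order is the same in the conductor-like model of toluene for 122, the other way round for none and too close to call for 9; this pair is among those counted.

With a further pair of the class in view, the gap in the gas phase carries over to the conductor-like model of toluene as it is, within 0.3 kcal/mol in eight cases of ten; a barrier by itself moves by 1.1 kcal/mol in the median, at least twice as far as a gap (0.1 kcal/mol); what is counted is what the change of medium does to a pair's gap, not the error of the continuum model.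

Here the gap moves by 1.2 kcal/mol, which is beyond the allowance of 0.3 kcal/mol; the order of the two holds, with the formyl member the lower in the gas phase as in the conductor-like model of toluene.

How often such an estimate holds was counted on some computed cases of the class; for further cases it may hold less often.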